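The question is how high the barrier is for `CC[C:1](=O)[N:6](C)/[CH:9]=[N:7]/c1ccc(Br)cc1>>CC[C:1](=O)[N:7](c1ccc(Br)cc1)/[CH:9]=[N:6]/C` and what the transition state of this step looks like.

The forecaster could see the two structures, the bonds that change, the level of theory and the medium, and it could see no number from the calculation. As drawn, from left to right, this step is a 1,3-shift of an acyl group between the two nitrogens of an amidine. In the reactant, C1 is the carbonyl carbon of the propanoyl group and is bonded to N6. N6 also carries the methyl group and C9. C9 bears one hydrogen and is double-bonded to N7, and N7 carries the bromophenyl ring. In the product, C1 is bonded to N7, and the methyl-bearing N6 is double-bonded to C9. C1-N7 forms and C1-N6 breaks. N6-C9 rises to a double bond, and C9-N7 drops to a single bond. C9 stays bonded to both nitrogens.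

The forecaster pictured C1, N6, C9 and N7 joined in one cycle at the transition state. It reasoned that C1 would become roughly tetrahedral there. The forecaster argued that the bromophenyl ring would draw the lone pair of N7 into itself, and it concluded that this weaker nucleophile would raise the barrier. The forecaster reasoned that N6 should leave more easily, since the double bond could move onto it. It judged that the cycle would itself add to the barrier. For the geometry, the forecaster reasoned that the acyl group would end up on the less electron-rich nitrogen. The step should therefore be somewhat uphill, and the transition state should lean toward the product. C1-N7 should be a little shorter there than C1-N6. Even so, the forecaster judged the transition state central, since the two partial bonds would be close in length. The forecaster concluded with a length for each bond and a figure for the barrier.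

Now the calculation, beginning with the saddle point itself. The optimised saddle point has a single imaginary frequency of 302i cm-1. The two bonds to C1 come next. For C1-N7 the optimised structures have a C1-N7 distance of 1.42 Å at the product end of the path and a C1-N7 distance of 1.76 Å at the transition state. The forecast of 1.85 Å for C1-N7 is 0.09 Å longer than the calculated value and counts as a hit. For C1-N6 the calculation has a C1-N6 distance of 1.41 Å at the reactant end of the path and a C1-N6 distance of 1.79 Å at the transition state. The forecast of 1.95 Å for C1-N6 is 0.16 Å longer than the calculated value.

Next comes the height of this saddle point. Energies are given in free energy (harmonic, 1 M) at B3LYP-D3(BJ)/def2-TZVP//B3LYP-D3(BJ)/def2-SVP in the gas phase and a barrier is counted from the reactant at its lowest located minimum, unless something else is named. With the saddle point and the minima on both sides kept as optimised at B3LYP-D3(BJ)/def2-SVP, the barrier in free energy (harmonic, 1 M) above the reactant at its lowest located minimum in the gas phase comes to 35.3 kcal/mol at B3LYP-D3(BJ)/def2-SVP, 34.8 kcal/mol at PBE0-D3(BJ)/def2-TZVP, 36.0 kcal/mol at ωB97X-D/def2-SVP, 36.8 kcal/mol at ωB97X-D/def2-TZVP and 35.8 kcal/mol at B3LYP-D3(BJ)/def2-TZVP. The blind forecast of 30.0 kcal/mol for the barrier in free energy (harmonic, 1 M) above the reactant at its lowest located minimum at B3LYP-D3(BJ)/def2-TZVP//B3LYP-D3(BJ)/def2-SVP in the gas phase lies 5.8 kcal/mol under the calculated value. The step as a whole carries a reaction energy of 3.6 kcal/mol at B3LYP-D3(BJ)/def2-TZVP//B3LYP-D3(BJ)/def2-SVP in the gas phase, in free energy (harmonic, 1 M), between the reactant and the product, each at its lowest located minimum.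

The last part of the answer is the shape of the saddle point. The bond orders are of Wiberg's kind, in the IAO basis and the charges are IAO charges, at B3LYP-D3(BJ)/def2-SVP. The two bonds to C1 show a C1-N7 bond order of 0.55 at the transition state and a C1-N6 bond order of 0.52. Across the amidine core the saddle point carries an N6-C9 bond order of 1.52 and a C9-N7 bond order of 1.37. For the nitrogen that takes up the acyl group, the charges are N7 with a charge of -0.32 e at the reactant end of the path and N7 with a charge of -0.23 e at the transition state. For the nitrogen that gives it up, the pair is N6 with a charge of -0.15 e at the reactant end of the path and N6 with a charge of -0.23 e at the transition state. The acyl carbon itself has the pair C1 with a charge of 0.43 e at the reactant end of the path and C1 with a charge of 0.45 e at the transition state. In the motion across the saddle point, C1-N7 makes up 38% of the stretching of the two forming and breaking bonds in the imaginary mode, and C1-N6 makes up 62% of the stretching of the two forming and breaking bonds in the imaginary mode. How far have the bonds come? C1-N7 has covered 52% of the way to its product bond order at the transition state, and C1-N6 has covered 53% of the way to its product bond order. The two forming and breaking bonds have made 52% of their change in bond order on average. The blind forecast that the transition state would be central holds: this is a central transition state.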